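Notes to self on the ring opening of `C[N:9]1[C-:5]=[N+:1]=[CH:3][CH:2]1N` to `C[N:9]=[C:5]=[N:1]/[CH:3]=[CH:2]\N`.

Bonds to make and break: there is nothing to make. As drawn, exactly one bond goes, C2-N9 breaks, and that is what turns the five-membered ring into an open chain. The other changes are shifts among the four bonds that stay. C3-C2 is drawn single in the ring and rises to a double bond in the chain. C3-N1 is drawn double in the ring and drops to a single bond in the chain. N9-C5 is drawn single in the ring and rises to a double bond in the chain. The ring atoms are N9, C5, N1, C3 and C2, and all five take part, so the reacting atoms at the transition state make up a ring of five. N9 carries the methyl group, C2 carries the amino group. In the ring C5 has a formal negative charge and N1 a formal positive one; the chain is drawn free of formal charges, with C5 doubly bonded to a nitrogen on each side.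

Questions to carry along the path. How long is C2-N9 at the start of the stretch where the bonds change, and what does that point cost? Where in that stretch does the transition state lie? How long is the breaking bond there? How high is the barrier? Does the path have one stage or several?

Two conventions to fix, then the walk. For the energies, barriers are counted from the minimum at the reactant end of the path; unless something else is named they are given in electronic energy, in the gas phase, at B3LYP-D3(BJ)/def2-SVP. For the bonds, bond orders are Wiberg bond orders in the IAO basis.

Start at the reactant end and look at the one bond that has to go: the calculation gives that at 2% of the stretch of the path in which the bonds change the electronic energy at B3LYP-D3(BJ)/def2-SVP in the gas phase is 7.1 kcal/mol above the minimum at the reactant end of the path, with C2-N9 at 1.58 Å (bond order 0.85).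

Next thing to look for is the top of the profile, again with an eye on the distance between C2 and N9. As for its place, the transition state lies at 54% of the stretch of the path in which the bonds change. The calculation finds that at 54% of the stretch of the path in which the bonds change the electronic energy at B3LYP-D3(BJ)/def2-SVP in the gas phase is 26.1 kcal/mol above the minimum at the reactant end of the path, with C2-N9 at 2.16 Å (bond order 0.37).

How does that place read in terms of bond change? Judged by how far the bond changes have come, the transition state is late. For the breaking bond itself, C2-N9 is half changed at 44% of the stretch of the path in which the bonds change.

On the number of stages, the path runs in one stage.

That leaves the height of the climb, which I want at both levels side by side. On the path's own level the calculation gives a barrier of 26.1 kcal/mol in electronic energy above the minimum at the reactant end of the path at B3LYP-D3(BJ)/def2-SVP in the gas phase. On the same geometries the second level gives a barrier of 36.7 kcal/mol in electronic energy above the minimum at the reactant end of the path at ωB97M-V/def2-TZVP//B3LYP-D3(BJ)/def2-SVP in the gas phase.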